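How high is the barrier of this ring closure, and how does the number depend on what one chooses to call the barrier?

In `c1cc(C2OCCO2)[n:8][c:3]([N:5]=[N+:9]=[N-:4])c1>>c1cc(C2OCCO2)[n:8]2[n:4][n:9][n:5][c:3]2c1`, the ring nitrogen N8 is bonded to C3, and C3 carries the azide chain N5, N9, N4. The other ring carbon next to N8 carries the dioxolane group. The step drawn here, read from left to right, is an azide-tetrazole ring closure. The one new bond is N8-N4, which joins the end of the chain to the ring nitrogen. The drawn product has a five-membered ring fused to a six-membered ring.

The forecaster reasoned that the azide chain must rotate over toward N8 and that the approach of N4 to the lone pair of N8 should cost bending and electrostatic energy. It expected this cost to be paid ahead of any gain from the new ring. The forecaster thought that the gain from the new ring and the losses in the azide and the pyridine ring should nearly cancel. It expected the dioxolane group to weigh slightly against the fused form. The forecaster concluded that the tetrazole should lie slightly below the azide.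

Unless something else is named, an energy here is an electronic energy at ωB97M-V/def2-TZVP on geometries from B3LYP-D3(BJ)/def2-SVP in the gas phase, and a barrier is counted from the reactant at its lowest located minimum. The calculation finds a barrier in electronic energy above the reactant at its lowest located minimum at ωB97M-V/def2-TZVP//B3LYP-D3(BJ)/def2-SVP in the gas phase that comes to 20.1 kcal/mol. The blind forecast of 22.0 kcal/mol for the barrier in electronic energy above the reactant at its lowest located minimum at ωB97M-V/def2-TZVP//B3LYP-D3(BJ)/def2-SVP in the gas phase was 1.9 kcal/mol too high, which counts as a hit.

The kinds of energy can now be taken in turn. The first correction yields a barrier in electronic energy with zero-point energy above the reactant at its lowest located minimum at ωB97M-V/def2-TZVP//B3LYP-D3(BJ)/def2-SVP in the gas phase that comes to 19.6 kcal/mol. Thermal terms then bring a barrier in enthalpy above the reactant at its lowest located minimum at ωB97M-V/def2-TZVP//B3LYP-D3(BJ)/def2-SVP in the gas phase that comes to 18.9 kcal/mol. The next quantity is the one that enters a rate expression for the step. Passing to it gives a barrier in free energy (harmonic, 1 atm) above the reactant at its lowest located minimum at ωB97M-V/def2-TZVP//B3LYP-D3(BJ)/def2-SVP in the gas phase that comes to 21.0 kcal/mol. A different treatment of the low modes gives a barrier in free energy (low modes after Grimme, 1 atm) above the reactant at its lowest located minimum at ωB97M-V/def2-TZVP//B3LYP-D3(BJ)/def2-SVP in the gas phase that comes to 20.5 kcal/mol. The standard state is the last setting to vary, with a barrier in free energy (harmonic, 1 M) above the reactant at its lowest located minimum at ωB97M-V/def2-TZVP//B3LYP-D3(BJ)/def2-SVP in the gas phase that comes to 21.0 kcal/mol and a barrier in free energy (low modes after Grimme, 1 M) above the reactant at its lowest located minimum at ωB97M-V/def2-TZVP//B3LYP-D3(BJ)/def2-SVP in the gas phase that comes to 20.5 kcal/mol.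

Turning to the level of theory, the barrier in electronic energy above the reactant at its lowest located minimum in the gas phase, always with the saddle point and the minima on both sides as optimised at B3LYP-D3(BJ)/def2-SVP, comes to 20.7 kcal/mol at B3LYP-D3(BJ)/def2-SVP, 22.5 kcal/mol at M06-2X/6-311+G(d,p), 21.1 kcal/mol at M06-2X/6-31G(d), 22.2 kcal/mol at ωB97X-D/def2-SVP and 20.1 kcal/mol at ωB97M-V/def2-TZVP. Set against the geometry's own level, going from B3LYP-D3(BJ)/def2-SVP to M06-2X/6-311+G(d,p)//B3LYP-D3(BJ)/def2-SVP, in electronic energy in the gas phase, raises the barrier, counted from the reactant at its lowest located minimum, by 1.8 kcal/mol. In the second comparison, going from B3LYP-D3(BJ)/def2-SVP to ωB97X-D/def2-SVP//B3LYP-D3(BJ)/def2-SVP, in electronic energy in the gas phase, raises the barrier, counted from the reactant at its lowest located minimum, by 1.5 kcal/mol. In the third, going from B3LYP-D3(BJ)/def2-SVP to M06-2X/6-31G(d)//B3LYP-D3(BJ)/def2-SVP, in electronic energy in the gas phase, moves the barrier, counted from the reactant at its lowest located minimum, by 0.4 kcal/mol, which counts as about the same.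

The path ends with a reaction energy in electronic energy between the minima at the two ends of the path at ωB97M-V/def2-TZVP//B3LYP-D3(BJ)/def2-SVP in the gas phase that comes to -4.1 kcal/mol. The closure also has a reaction energy in electronic energy between the separate, relaxed molecules of the two sides at ωB97M-V/def2-TZVP//B3LYP-D3(BJ)/def2-SVP in the gas phase that comes to -4.1 kcal/mol. The geometry's own level shows a reaction energy in electronic energy between the minima at the two ends of the path at B3LYP-D3(BJ)/def2-SVP in the gas phase that comes to 1.7 kcal/mol. The blind forecast of -2.0 kcal/mol for the reaction energy in electronic energy between the separate, relaxed molecules of the two sides at ωB97M-V/def2-TZVP//B3LYP-D3(BJ)/def2-SVP in the gas phase was 2.1 kcal/mol too high.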